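`FC(F)(F)[C:8]([CH:10]=[C:9]=[O:2])=[O:4].C1C[C:6](=[O:1])C1>>FC(F)(F)[C:8]1=[CH:10][C:9](=[O:2])[O:1][C:6]2(CCC2)[O:4]1`

`F[C:8]([CH:10]=[C:9]=[O:2])=[O:4].C1C[C:6](=[O:1])C1>>F[C:8]1=[CH:10][C:9](=[O:2])[O:1][C:6]2(CCC2)[O:4]1`

One class holds both reactions shown: taken from left to right as drawn, either one is a [4+2] cycloaddition of an alpha-oxoketene with a carbonyl compound to a 1,3-dioxin-4-one.

Single change between the two structures: a trifluoromethyl group in the trifluoromethyl member, one fluorine atom in the fluoro member, at the same position. Left-hand side of either member: two separate molecules. One is the alpha-oxoketene, where C8 carries the carbonyl oxygen O4 and is joined to C10, and C10 is doubly bonded to the ketene carbon C9, which carries O2. The other is cyclobutanone, with the carbonyl oxygen O1 on the ring carbon C6. Right-hand side of either member: one molecule, with a six-membered ring running O4, C6, O1, C9, C10, C8 and back to O4. C6 is a spiro atom, shared with the four-membered carbon ring. Two bonds are new: O4-C6 forms, and C9-O1 forms. Three double bonds are gone: O4-C8 drops to a single bond, C10-C9 drops to a single bond, and C6-O1 drops to a single bond. C8-C10 rises to a double bond. On each side the changed group is bonded directly to C8, an atom whose bonds change.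

One definition serves both members: right-hand side less left-hand side, taken between the separate, relaxed molecules of the two sides; the four reaction energies are electronic energies, computed for the gas phase; the same structures, those optimised at B3LYP-D3(BJ)/def2-SVP, are used at both levels; reaction energies are ranked with their signs, the more negative being the lower, and not ranked at 1.0 kcal/mol or less apart. The reaction energies at M06-2X/def2-TZVP are -30.9 kcal/mol (the trifluoromethyl member) and -18.9 kcal/mol (the fluoro member); the two differ by 12.0 kcal/mol, with the trifluoromethyl member the lower. The trifluoromethyl member has a reaction energy of -29.1 kcal/mol at ωB97M-V/def2-TZVP, the fluoro member one of -16.6 kcal/mol, so that the trifluoromethyl member lies 12.5 kcal/mol lower. Subtracting the trifluoromethyl member's reaction energy from the fluoro member's gives the energy of a formal exchange: the fluoro member's reaction forwards, the trifluoromethyl member's backwards. On going from M06-2X/def2-TZVP to ωB97M-V/def2-TZVP the reaction energy of the trifluoromethyl member shifts by +1.8 kcal/mol, the one of the fluoro member by +2.3 kcal/mol; the difference was +12.0 kcal/mol and becomes +12.5 kcal/mol: a change of 0.5 kcal/mol. In this class, where 824 pairs of 468 reactions are counted, a reaction energy shifts by 1.9 kcal/mol in the median, a difference by 0.3 kcal/mol (sizes only); eight in ten differences change by 0.5 kcal/mol at most; of 567 pairs with a lower member at M06-2X/def2-TZVP, that member is still the lower at ωB97M-V/def2-TZVP in 527, the other one in none, and the call is too close in 40; this pair is part of that count. If the pair is a new one of this class, take the difference as it stands at M06-2X/def2-TZVP and use that value at ωB97M-V/def2-TZVP: eight pairs out of ten stay within 0.5 kcal/mol; in 527 of the 567 ranked pairs the lower member stays the same; the 0.3 kcal/mol of a difference compares with 1.9 kcal/mol for a reaction energy on its own: at least double; agreement between the two settings is counted; the accuracy of either level is a separate matter. Carried over unchanged, this pair's difference would be off by 0.5 kcal/mol, within the 0.5 kcal/mol allowed; the ranking is the same both times: the trifluoromethyl member lies lower at M06-2X/def2-TZVP and at ωB97M-V/def2-TZVP.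

How often such an estimate holds was counted on some computed cases of the class; for further cases it may hold less often.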